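A ring of six atoms, a chair at the saddle point, is where all the bond changes of this step take place, in the reaction `C/[CH:1]=[CH:7]/[CH2:5][O:6]/[CH:4]=[CH:8]\N1CCCC1>>C[C@H:1]([CH:7]=[CH2:5])[C@@H:8](N1CCCC1)[CH:4]=[O:6]`. Read along the chain of the reactant, the six atoms are C1, C7, C5, O6, C4 and C8. C1 carries the methyl group and is joined by a double bond to C7. C7 is bonded to the methylene carbon C5, and C5 to the ether oxygen O6. O6 is bonded in turn to C4, and C4 is joined by a double bond to C8, which bears the nitrogen of the pyrrolidine ring. As drawn, the methyl group and C5 stand trans across the double bond between C1 and C7, while O6 and the nitrogen stand cis across the double bond between C4 and C8. The reactant is an open chain at these six atoms, and its two ends, C1 and C8, share no bond.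

One bond forms and one breaks: C8-C1 forms, and O6-C5 breaks. Around the chain, C4-O6 rises to a double bond and C5-C7 rises to a double bond, while C8-C4 drops to a single bond and C7-C1 drops to a single bond. Each double bond of the reactant has shifted by one position along the chain. The product is an aldehyde, with C4 as its carbonyl carbon and O6 as its oxygen. C8 keeps the nitrogen and now links the aldehyde group to C1. C1 keeps its methyl group and carries a vinyl group made of C7 and the methylene end C5. C1 and C8 stand next to each other as two stereocentres, each drawn with a defined configuration. The six atoms again form an open chain, now with O6 and C5 at its ends.

Energies are electronic, at B3LYP-D3(BJ)/def2-SVP; the barrier is counted from the minimum at the reactant end of the path; each number in a solvent rests on single points at the gas-phase geometries and is set against the gas phase; 0.5 kcal/mol or less counts as about the same. The calculation gives this step a barrier of 20.0 kcal/mol in the gas phase. Acetonitrile lowers the barrier by 1.4 kcal/mol in the conductor-like model and lowers it by 0.5 kcal/mol in SMD: the second counts as about the same as in the gas phase. Toluene lowers the barrier by 0.7 kcal/mol in the conductor-like model and lowers it by 0.1 kcal/mol in SMD: the second counts as about the same as in the gas phase. Of the two solvents in the conductor-like model, acetonitrile gives the lower barrier, by 0.7 kcal/mol. By charge is meant the IAO charge. The labelled atoms are the six chain atoms C1, C7, C5, O6, C4 and C8 as drawn, and the bonds that change at them are C8-C1, O6-C5, C4-O6, C5-C7, C8-C4 and C7-C1. At the transition state the labelled atoms bear 0.25 e more charge, signs aside, than at the reactant end of the path. In every 100 steps computed alike whose labelled atoms bear over 0.10 e more charge, signs aside, at the transition state, acetonitrile in the conductor-like model lowers the barrier in 71, raises it in 9 and leaves it about the same in 20: this step belongs to the 71 with the lower barrier; in SMD acetonitrile leaves this step's barrier about the same. On the same geometries the more reliable ωB97M-V/def2-TZVP gives this step a gas-phase barrier of 28.8 kcal/mol.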